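`N[CH:1]1[C:7](=O)[O:2][CH2:3]1`

What can be read off the drawn structures alone? In both members a ring of four atoms, C1, C7, O2 and C3, falls apart. C1-C7 breaks and C3-O2 breaks, C1-C3 and C7-O2 rise from single to double bonds, and the drawn products are an alkene and carbon dioxide. The amino member is `N[CH:1]1[CH2:3][O:2][C:7]1=O`, the hydrogen member is `O=[C:7]1[CH2:1][CH2:3][O:2]1`. The one change is the group on C1: an amino group in place of a hydrogen atom. C1 is an atom that gives up a bond, the one to the carbonyl carbon C7, and it is one end of the new double bond to C3.

What would one make of this without any number? The forecaster reasoned that the two ring bonds would not break evenly, and it thought that the bond from C3 to the ring oxygen would stretch ahead of the other. The forecaster pictured positive character growing on C3 and negative character on the leaving oxygen. It reasoned, mistakenly, that the nitrogen lone pair could push electron density through C1 toward C3 and should stabilise that separation of charge; in fact the lone pair is not conjugated with C3 while C1 is still saturated. The forecaster argued that the amine-bearing alkene would be stabilised by conjugation, so the amino member should release more energy and should meet the lower barrier.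

How high are the two climbs? To fix the terms, energies are given in electronic energy at ωB97M-V/def2-TZVP//B3LYP-D3(BJ)/def2-SVP in the gas phase, unless something else is named, and a barrier is counted from the minimum at the reactant end of the path. The calculation finds that the barrier in electronic energy above the minimum at the reactant end of the path at ωB97M-V/def2-TZVP//B3LYP-D3(BJ)/def2-SVP in the gas phase of the amino member and that of the hydrogen member lie 0.8 kcal/mol apart, which counts as about the same. On the two barriers: the blind forecast that the amino member would have the lower barrier does not hold: the barrier in electronic energy above the minimum at the reactant end of the path at ωB97M-V/def2-TZVP//B3LYP-D3(BJ)/def2-SVP in the gas phase for the hydrogen member, 44.6 kcal/mol, and that for the amino member, 45.4 kcal/mol, are about the same.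

Where does each step end? The calculation finds that the reaction energy in electronic energy between the minima at the two ends of the path at ωB97M-V/def2-TZVP//B3LYP-D3(BJ)/def2-SVP in the gas phase for the amino member, -18.8 kcal/mol, is lower than that for the hydrogen member, -11.0 kcal/mol.

What has to be known next is how far each bond has come at the saddle point, and here by bond order is meant the Wiberg bond order in the IAO basis, at B3LYP-D3(BJ)/def2-SVP. The amino group stands on C1. The bond to ask about is C1-C7, and the calculation gives that the share of its change in bond order that C1-C7 has made at the transition state of the hydrogen member, 47%, is larger than that at the transition state of the amino member, 40%. Which of the two breaking bonds has gone further in each member? In the one, at the transition state of the amino member, C3-O2 is further along than C1-C7; in the other, at the transition state of the hydrogen member, C3-O2 is further along than C1-C7. What stays alike? By the calculation, the two members are about the same in the mean share of their change in bond order that the two breaking bonds have made and the share of its change in bond order that C3-O2 has made, all at the transition state. How evenly do the four bonds change? By the calculation, the synchronicity at the transition state of the amino member, 0.73, is smaller than that at the transition state of the hydrogen member, 0.80. As to the place of the saddle point on the path, the calculation finds that the transition state is central in both members.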